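`[Rh+2:5]<-1<-2<-3<-4(<-[cH]5[cH-]4[cH]3[cH]2[cH]15)([O:4]C(C(C)(C)C)=[O:2])<-[n:6]1c(-c2ccccc2)c2cc(Cl)ccc2nc1-c1[cH:3]c(F)c(Br)cc1`

We begin with what stays put on both sides of the step: the chlorine on the fused benzene ring, the phenyl group on the carbon beside N6, the fluorine and bromine on the aryl ring, and the tert-butyl group on the carboxyl carbon. Here is the step on the board: `[Rh+2:5]<-1<-2<-3<-4(<-[cH]5[cH-]4[cH]3[cH]2[cH]15)([O:4]C(C(C)(C)C)=[O:2])<-[n:6]1c(-c2ccccc2)c2cc(Cl)ccc2nc1-c1[cH:3]c(F)c(Br)cc1>>[Rh+2:5]<-1<-2<-3<-4<-5([c:3]6c(ccc(c6F)Br)-c6nc7c(cc(cc7)Cl)c(-c7ccccc7)[n:6]16)(<-[cH]1[cH]5[cH-]2[cH]4[cH]13)<-[O:4]=C([OH:2])C(C)(C)C`. An arrow shows a ligand atom that lends electrons to the metal, and arrows from neighbouring carbons stand for one side-on hold. The origin of both geometries and energies is OrbMol v2, a neural network potential. The ligands on Rh5 at the start include cyclopentadienyl and pivalate, and N6 of the quinazoline sits on the metal as well. The step is a carbon-hydrogen cleavage at rhodium in which a bound carboxylate takes the hydrogen. As drawn, Rh5-C3 and H3-O2 form, and C3-H3 breaks.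

We find C3 on the aryl ring, between the carbon that carries the quinazoline and the carbon that carries fluorine, with H3 on it. On the far side of the step a new five-membered ring appears, made of Rh5, N6, the quinazoline carbon between the nitrogens, and two aryl carbons. The carboxyl group swaps its roles: at the start O2 is the doubly bonded oxygen and O4 the singly bonded one, and at the finish O4 is doubly bonded and O2 carries H3.

Does C3 already touch Rh5 at the start? The drawing omits it, but at the start C3 is in contact with Rh5. Which arrangement of the carboxylate do we count from? The start is the form with one carboxylate arm free, and the cost of reaching it from the chelate is left out. Where does H3 stand at the top, between C3 and O2? And does the rest of the shell around Rh5 stir along the way?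

We walk the three points now. Rh5-C3 measures 2.22 Å at the top, against 2.45 Å at the outset and 2.02 Å at the finish. At the outset C3-H3 is 1.09 Å, at the top 1.22 Å, and H3-O2 passes from 1.46 Å at the top to 0.98 Å at the finish. At the top the angle C3-H3-O2 comes to 166°. Rh5-N6 goes from 2.11 Å through 2.12 Å at the top to 2.13 Å, and Rh5-O4 runs from 2.03 Å through 2.07 Å at the top to 2.15 Å. At the top the angle N6-Rh5-C3 is 78°, at the finish 79°, and the angle O4-Rh5-C3 is 99° at the top.

We turn to the energies. OrbMol v2 approximates ωB97M-V/def2-TZVPD; a small network taught at that level on like steps corrected its electronic energies. The whole bears a single positive charge overall, and no counterion was included. Values are gas-phase electronic energy, measured from the starting form. The climb costs a 2.9 kcal/mol barrier. The barrier is that of one starting conformer. Counted from the start, the final form is 19.6 kcal/mol lower, and the finish faces a return barrier of 22.5 kcal/mol. In one direction, forward or back, the barrier is near the error of the method. Zero-point energy is missing from the electronic energies, while a hydrogen moves in this step. This is a single step of the cycle, from a complex taken as already formed.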